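What is "the barrier" of the step `COc1cccc([C:6]#[N+:7][N-:4][C:5](C2CC2)=[O:3])c1>>COc1cccc(-[c:6]2[n:7][n:4][c:5](C3CC3)[o:3]2)c1`, and how does its number depend on where the count starts, on the level of theory and on the medium?

One bond has to be made, C6-O3, and the drawing shows none that has to be broken outright. C5-O3 drops to a single bond, and N4-C5 rises to a double bond. C6-N7 is drawn triple on the left and as a ring bond on the right. As drawn, from left to right, this step is a ring closure of an N-acyl nitrile imine to a 1,3,4-oxadiazole.

The reactant is an open chain: C6 bears the methoxyphenyl ring, N7 carries the formal plus charge, N4 carries the formal minus charge, and C5 bears the cyclopropyl group and O3. The product carries a five-membered ring of two carbons, two nitrogens and one oxygen, with the methoxyphenyl ring and the cyclopropyl group still in place. Closing that ring means joining the two ends of the chain, O3 and C6.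

How high is the saddle point on the way there? Does that height stay one number when the zero moves? What happens to it on a change of level, and on a change of medium?

Energies are given in electronic energy at ωB97M-V/def2-TZVP//B3LYP-D3(BJ)/def2-SVP in the gas phase and a barrier is counted from the reactant at its lowest located minimum, unless something else is named. For this ring closure, the calculation arrives at a barrier that comes to 5.8 kcal/mol above the reactant at its lowest located minimum, in electronic energy at ωB97M-V/def2-TZVP//B3LYP-D3(BJ)/def2-SVP in the gas phase.

From where is that count taken? The reactant here is a single molecule, so there is no pair of partners to separate. The path has a starting point of its own, the minimum at its reactant end. Counted from there, the saddle point carries a barrier that comes to 4.7 kcal/mol above the minimum at the reactant end of the path, in electronic energy at ωB97M-V/def2-TZVP//B3LYP-D3(BJ)/def2-SVP in the gas phase.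

Next comes the level of theory, with the geometries held fixed. One set of structures, the saddle point and the minima on both sides as optimised at B3LYP-D3(BJ)/def2-SVP, gives a barrier in electronic energy above the reactant at its lowest located minimum in the gas phase of 7.0 kcal/mol at B3LYP-D3(BJ)/def2-SVP, 8.5 kcal/mol at M06-2X/6-311+G(d,p), 7.7 kcal/mol at M06-2X/6-31G(d), 9.1 kcal/mol at M06-2X/def2-TZVP and 5.8 kcal/mol at ωB97M-V/def2-TZVP.

How far do the values of the second functional sit from the value at the geometry's own level? Three comparisons take this up. First, with B3LYP-D3(BJ)/def2-SVP as the reference, M06-2X/6-31G(d)//B3LYP-D3(BJ)/def2-SVP moves the barrier, counted from the reactant at its lowest located minimum, by no more than 0.7 kcal/mol, in electronic energy in the gas phase: the two values count as about the same. Second, with B3LYP-D3(BJ)/def2-SVP as the reference, M06-2X/6-311+G(d,p)//B3LYP-D3(BJ)/def2-SVP gives a barrier, counted from the reactant at its lowest located minimum, that is 1.5 kcal/mol higher, in electronic energy in the gas phase. Third, with B3LYP-D3(BJ)/def2-SVP as the reference, M06-2X/def2-TZVP//B3LYP-D3(BJ)/def2-SVP gives a barrier, counted from the reactant at its lowest located minimum, that is 2.1 kcal/mol higher, in electronic energy in the gas phase.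

What happens to the barrier once a continuum surrounds the molecule? Four calculations take up that question. In the first, the barrier, counted from the reactant at its lowest located minimum, rises by 1.7 kcal/mol on the way from the gas phase into a conductor-like polarizable continuum model of acetonitrile, at B3LYP-D3(BJ)/def2-SVP, in electronic energy. In the second, the barrier, counted from the reactant at its lowest located minimum, rises by 1.6 kcal/mol on the way from the gas phase into the SMD (solvation model based on density) continuum model of acetonitrile, at B3LYP-D3(BJ)/def2-SVP, in electronic energy. In the third, the barrier, counted from the reactant at its lowest located minimum, moves by 0.9 kcal/mol on the way from the gas phase into a conductor-like polarizable continuum model of toluene, at B3LYP-D3(BJ)/def2-SVP, in electronic energy: the two values count as about the same. In the fourth, the barrier, counted from the reactant at its lowest located minimum, rises by 1.2 kcal/mol on the way from the gas phase into the SMD (solvation model based on density) continuum model of toluene, at B3LYP-D3(BJ)/def2-SVP, in electronic energy.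

Where does the step lead? The step has a -39.7 kcal/mol reaction energy between the minima at the two ends of the path, in electronic energy at ωB97M-V/def2-TZVP//B3LYP-D3(BJ)/def2-SVP in the gas phase. The step shows a -30.7 kcal/mol reaction energy between the minima at the two ends of the path, in electronic energy at B3LYP-D3(BJ)/def2-SVP in the gas phase.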